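Which groups sit on the atoms that react in `C/[N:1]=[CH:7]/[CH-:4][N+:6]#[C:3]C1CCC1>>C[n:1]1[cH:7][cH:4][n:6][c:3]1C1CCC1`?

The step drawn here, read from left to right, is a ring closure of a C-imidoyl nitrile ylide to an imidazole.

In the reactant `C/[N:1]=[CH:7]/[CH-:4][N+:6]#[C:3]C1CCC1`, a methyl group sits on N1 and a cyclobutyl group sits on C3. These two substituted atoms stand at the two ends of an open chain of five atoms.

How are the bonds of that chain drawn? N1 is joined to C7 by a double bond, and C3 is joined to N6 by a triple bond. C4, between C7 and N6, bears the formal negative charge, and N6 bears the formal positive charge.

What is the product? The molecule `C[n:1]1[cH:7][cH:4][n:6][c:3]1C1CCC1` is neutral as drawn, and its imidazole ring has five members: three carbon atoms and two nitrogen atoms. N1 keeps its methyl group as a ring atom, and N6 carries no substituent.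

Which bond is new? C3-N1 forms, and it is the one new bond on the product side. It closes the chain into the ring, and no bond between ring atoms is gone.

What happens to the drawn bonds of the chain? Written with alternating single and double bonds, the ring shows three further changes. C7-N1 drops to a single bond. C4-C7 rises to a double bond. C3-N6 drops to a double bond.

Both reaction energies are differences between the reactant and the product, each at its lowest located minimum, product side less reactant side; energies, geometries and harmonic frequencies alike come from B3LYP-D3(BJ)/def2-SVP, gas phase; throughout this class one molecule becomes another; 298.15 K, every species an ideal gas at 1 atm; the entropy term means minus the temperature times the entropy of the product side less that of the reactant side, so lost entropy shows as a plus.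

This step's reaction energy is -58.0 kcal/mol in electronic energy and -54.4 kcal/mol in free energy: a correction of +3.6 kcal/mol.

The entropy term alone comes to +1.7 kcal/mol: as many molecules leave as entered, and what changes is mostly vibration; the remaining +1.9 kcal/mol of the correction comes from zero-point energy and thermal enthalpy.

Whatever the class, over 17,607 computed steps in which one molecule becomes another, the largest with 26 non-hydrogen atoms, the middle one of the corrections is +0.1 kcal/mol; four in five stay between -1.6 kcal/mol and +3.1 kcal/mol; for any such step of a class not counted here the rule by the count of molecules lets the electronic reaction energy stand as the estimate; margin 3.0 kcal/mol.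

Counting this class alone, 77 steps give a median correction of +4.9 kcal/mol, four in five between +3.8 kcal/mol and +5.8 kcal/mol; this step lies under that range.

To estimate the reaction energy in free energy of a further step of this class, add 4.9 kcal/mol to its electronic reaction energy and allow a margin of 1.1 kcal/mol (how far that range reaches from its median: at least four in five of the counted steps stay within that margin); it is the correction's spread that the margin measures: how accurate the reaction energy is at this level is another matter.

This step by the count of molecules: -58.0 kcal/mol unchanged, against -54.4 kcal/mol from the calculation, a gap of 3.6 kcal/mol, outside the count's margin of 3.0 kcal/mol.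

The class's rule yields -58.0 kcal/mol plus 4.9 kcal/mol, that is -53.1 kcal/mol, and leaves 1.3 kcal/mol to the computed -54.4 kcal/mol: outside the class's margin of 1.1 kcal/mol; of the two the class's rule lands nearer. With the geometries unchanged, a better level, ωB97M-V/def2-TZVP, gives this step an electronic reaction energy of -65.6 kcal/mol.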